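The drawing of the step, `[BH3-:7][NH3+:1].CCC/[CH:9]=[N:6]/C>>[BH2:7][NH2:1].CCC[CH2:9][NH:6]C`, places a propyl group and a hydrogen on C9 and a methyl group on N6. As drawn, from left to right, this step is a transfer of two hydrogens from an amine borane to an imine. In the amine borane `[BH3-:7][NH3+:1]`, B7 bears a formal negative charge and N1 a formal positive one, and each of the two carries three hydrogens. In the imine `CCC/[CH:9]=[N:6]/C`, C9 and N6 share the double bond. H1 passes from N1 to N6: H1-N1 breaks and H1-N6 forms. H7 passes from B7 to C9: B7-H7 breaks and H7-C9 forms. C9-N6 drops to a single bond. The products as drawn are `[BH2:7][NH2:1]`, uncharged, with two hydrogens each on B7 and N1, and the amine `CCC[CH2:9][NH:6]C`, whose N6 carries the former H1 and whose C9 carries the former H7. Every barrier is taken from the separated molecules; every barrier here is an electronic energy at B3LYP-D3(BJ)/def2-SVP; no structure was relaxed in a solvent model: each such model acts on the gas-phase geometries as they are. From the gas phase to a conductor-like polarizable continuum model of toluene this step's barrier goes from 5.3 kcal/mol to 10.6 kcal/mol: the change of medium shifts the barrier by +5.3 kcal/mol. Taking the 117 counted steps of the class together, the shifts centre on a median of +5.2 kcal/mol, with eight of ten inside +3.7 kcal/mol to +6.1 kcal/mol; this step, itself counted, lies within that span. Turning to a further step of this class, its barrier in the gas phase plus 5.2 kcal/mol stands for the one in the conductor-like model of toluene; the margin that goes with the estimate is 1.5 kcal/mol (so far does the span reach from its median); such a margin leaves the continuum model's own error aside. On the present step 5.3 kcal/mol plus 5.2 kcal/mol comes out at 10.5 kcal/mol; computed in the conductor-like model of toluene, the barrier is 10.6 kcal/mol; the two lie 0.1 kcal/mol apart, inside the margin; with nothing added the gap would be 5.3 kcal/mol.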